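I start with the frontier orbitals of the two molecules in this step, `c1csc([C:1]#[N+:7][O-:3])c1.C/[CH:6]=[CH:5]\C=O>>C[C@H:6]1[O:3][N:7]=[C:1](c2cccs2)[C@H:5]1C=O`.

As drawn, from left to right, this step is a 1,3-dipolar cycloaddition of a nitrile oxide to an alkene.

To sort the orbitals by molecule: partner A is `[O-:3][N+:7]#[C:1]c1cccs1`, which bears C1, O3 and N7, and partner B is `C/[CH:6]=[CH:5]\C=O`, which bears C5 and C6. Partner A has the HOMO of partner A at -6.3 eV at B3LYP-D3(BJ)/def2-SVP and the LUMO of partner A at -1.7 eV at B3LYP-D3(BJ)/def2-SVP. Partner B has the HOMO of partner B at -6.9 eV at B3LYP-D3(BJ)/def2-SVP and the LUMO of partner B at -1.7 eV at B3LYP-D3(BJ)/def2-SVP. Which partner gives electrons to the other? Setting each filled orbital against the other molecule's empty one, the gap from the HOMO of partner B to the LUMO of partner A at B3LYP-D3(BJ)/def2-SVP, 5.2 eV, is larger than the gap from the HOMO of partner A to the LUMO of partner B at B3LYP-D3(BJ)/def2-SVP, 4.6 eV. That leaves the question open for now, and the charges can come back to it.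

Now the drawing. The thiophene ring sits on C1, the aldehyde group on C5 and the methyl group on C6. Two bonds form: C1-C5 and O3-C6. The new ring has five atoms: O3, N7, C1, C5 and C6. C5-C6 drops to a single bond, and C1-N7 is drawn triple on the left and double on the right. Do the two new bonds grow in one go, or does one of them run ahead of the other? And how much of the change has happened at the top of the climb?

The saddle point has lengths of 2.28 Å for C1-C5 and 2.16 Å for O3-C6 at the transition state. The finished ring has C1-C5 measuring 1.52 Å at the product end of the path and O3-C6 measuring 1.45 Å. To put a figure on the progress, the charges are IAO charges and the bond orders are of Wiberg's kind, in the IAO basis, at B3LYP-D3(BJ)/def2-SVP. C1-C5 has made 28% of its change in bond order at the transition state, and O3-C6 has made 30% of its change in bond order. O3-C6 and C1-C5 are about equally far along at the transition state, and along the path O3-C6 and C1-C5 change together. What about the bonds already present in the two partners? The saddle point has a bond order of 2.05 for C1-N7 at the transition state, a bond order of 1.50 for C5-C6 and a bond order of 1.37 for O3-N7. The saddle point is early, and the path has a single stage.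

Back to the electrons: the saddle point carries a net charge of 0.00 e on partner A at the transition state and a net charge of 0.00 e on partner B at the transition state.

Next comes the cost, and for the energies the level is ωB97M-V/def2-TZVP//B3LYP-D3(BJ)/def2-SVP in the gas phase, the energies are given in free energy (harmonic, 1 M) and a barrier is counted from the separated molecules, unless something else is named. What does it take to bend each partner into shape? The electronic distortion energy of partner A at B3LYP-D3(BJ)/def2-SVP in the gas phase, 20.0 kcal/mol, is larger than that of partner B, 6.4 kcal/mol. How does that bill compare with what the partners get back from each other? The 20.0 kcal/mol of electronic energy to distort partner A, the 6.4 kcal/mol of electronic energy to distort partner B and the electronic interaction energy of -19.9 kcal/mol between them add up to the barrier of 6.5 kcal/mol in electronic energy above the separated molecules at B3LYP-D3(BJ)/def2-SVP in the gas phase.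

How high is the step for someone planning the reaction? The calculation gives a barrier that comes to 21.0 kcal/mol above the separated molecules, in free energy (harmonic, 1 M) at ωB97M-V/def2-TZVP//B3LYP-D3(BJ)/def2-SVP in the gas phase.

Where does the step end? It closes with a -34.5 kcal/mol reaction energy between the separate, relaxed molecules of the two sides, in free energy (harmonic, 1 M) at ωB97M-V/def2-TZVP//B3LYP-D3(BJ)/def2-SVP in the gas phase.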